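`O=[C:1]1[C@H]2[N:2]([CH2:3]1)[CH2:7]2`

Which bonds have to be made and broken here: C1-H7, C1-C3, C7-H7? Read the reaction as drawn: `O=[C:1]1[C@H]2[N:2]([CH2:3]1)[CH2:7]2>>O=[CH:1][C@H]1[N+:2]([CH2-:3])=[CH:7]1`. What changes in this step is this: a carbon-hydrogen bond forms, a carbon-carbon bond breaks, a carbon-hydrogen bond breaks and a carbon-nitrogen single bond becomes a double bond; the class of this step holds steps that start from one molecule, taken from two public data sets and computed anew, that share one pattern of such changes with it. The sorting looks at the changing bonds and at which of them share an atom, at nothing beyond in the molecule; the members hold up to 10 non-hydrogen atoms.

What molecule do you start from? It is a bicyclic ketone with five ring atoms, four carbons and one nitrogen, and the ketone oxygen stands on C1. N2 is bonded to C3, to C7 and to an unlabelled methine carbon, and the bond from N2 to that methine carbon is shared by two rings. One is a four-membered ring of C1, the methine carbon, N2 and C3. The other is a three-membered ring of N2, C7 and the methine carbon. C3 is a methylene group between N2 and C1. C7 is a methylene group too, and H7 is one of its two hydrogens.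

What changes? C1-C3 breaks, and this opens the four-membered ring. C7-H7 breaks, and C1-H7 forms at the carbonyl carbon. What do you get? You get an aldehyde group: C1 now bears the oxygen, the former H7 and the methine carbon. The three-membered ring now has a double bond between N2 and C7, and C7 bears one hydrogen. N2 carries a formal positive charge, and C3, a methylene end on N2, carries a formal negative charge.

The two barriers told here count from the minimum at the reactant end of the path; in this class one molecule passes through the saddle point; all at B3LYP-D3(BJ)/def2-SVP, geometries and harmonic frequencies too, as an ideal gas at 298.15 K and 1 atm. To reach a free energy of activation the electronic barrier is corrected for zero-point energy, for thermal enthalpy and, through minus the temperature times its change, for entropy. In electronic energy the barrier is 81.3 kcal/mol, in free energy 77.1 kcal/mol: this step's correction comes to -4.2 kcal/mol. The entropy term alone comes to -0.2 kcal/mol: a single molecule keeps its translation and nearly all its rotation on the way to the saddle point. The class is counted over 69 steps: their median correction is -6.3 kcal/mol, and four in five of them fall between -7.3 kcal/mol and -4.1 kcal/mol; the step told here lies inside that range. A margin of 2.2 kcal/mol around the electronic barrier less 6.3 kcal/mol took in at least four in five of these steps: keep it for a further step. For this step the median correction gives 75.0 kcal/mol, the computed barrier 77.1 kcal/mol: a gap of 2.1 kcal/mol, inside the margin.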